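`C[C:6](=[O:1])[O:5][C@@H:2](c1ccoc1)[CH3:3]`

Start with what you can read off the drawing. The carbon C2 carries four things: a hydrogen, the methyl carbon C3, the ester oxygen O5 and a five-membered furan ring, joined through a ring carbon that has no bond to the ring oxygen. Next to it, C3 bears three hydrogens, and one of them is named H3. On the far side of O5 stands the carbonyl carbon C6, double-bonded to O1 and bearing a methyl group. The reaction as drawn is `C[C:6](=[O:1])[O:5][C@@H:2](c1ccoc1)[CH3:3]>>C[C:6]([OH:1])=[O:5].c1cc([CH:2]=[CH2:3])co1`. The step drawn here, read from left to right, is an ester pyrolysis (syn elimination of an acid from a carboxylic or carbonic ester).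

What are these molecules? The reactant `C[C:6](=[O:1])[O:5][C@H:2]([CH3:3])c1ccoc1` is an acetate ester, and it gives two products: acetic acid, `C[C:6](=[O:5])[OH:1]`, and a furan with a vinyl group, `[CH2:3]=[CH:2]c1ccoc1`. Which bonds must change? The H3-C3 bond breaks, and H3 ends up on the carbonyl oxygen as the H3-O1 bond forms. The C2-O5 bond breaks too, which parts the ester oxygen from the carbon that bears the furan ring. At the saddle point the reacting atoms O1, H3, C3, C2, O5 and C6 form a ring of six atoms.

And what is new in the products? C3-C2 rises to a double bond, and this is the vinyl group on the furan ring. In the acid, O5-C6 rises to a double bond, C6-O1 drops to a single bond, and O1 bears the former H3. None of the bonds of the furan ring is among those that change.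

Gas phase, electronic energies, barriers from the reactant at its lowest located minimum; the geometries come from B3LYP-D3(BJ)/def2-SVP. 42.4 kcal/mol at B3LYP-D3(BJ)/def2-SVP, 40.4 kcal/mol at B3LYP-D3(BJ)/def2-TZVP: this step's barrier moves by -2.0 kcal/mol between the two. For that change the class's median is -1.1 kcal/mol over 151 steps computed alike; eight of ten lie between -1.7 kcal/mol and 0.0 kcal/mol; this step lies under the lower end of that span. Add the class's median to a barrier at B3LYP-D3(BJ)/def2-SVP: in eight of ten or more of these steps the sum lay within 1.1 kcal/mol of the barrier at B3LYP-D3(BJ)/def2-TZVP; on a next step of the class allow for as much. On this step itself 42.4 kcal/mol with the median added gives 41.3 kcal/mol, 0.9 kcal/mol from the 40.4 kcal/mol at B3LYP-D3(BJ)/def2-TZVP: within that allowance; the allowance is the longer of the span's two sides, so a step beyond the span's nearer end can still lie within the allowance; taken as it is, the barrier at B3LYP-D3(BJ)/def2-SVP misses that at B3LYP-D3(BJ)/def2-TZVP by 2.0 kcal/mol; this step is itself among the 151 steps counted. This step's barrier is better taken from ωB97M-V/def2-TZVP, which on the same geometries gives 48.4 kcal/mol.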